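What does this step do to its bonds, and how high is its barrier?

Start from the drawing: `Cl/[CH:4]=[CH:5]\[CH2:7][N:8]=[N+:6]=[N-:1]>>Cl[C@@H:4]([N:1]=[N+:6]=[N-:8])[CH:5]=[CH2:7]`. As drawn, from left to right, this step is a [3,3]-sigmatropic shift of an allylic azide (Winstein rearrangement). In the reactant, C7 is a methylene group carrying the azide through N8, with N6 in the middle of the azide and N1 at its end. C7 is joined to C5, and C5 is double-bonded to C4, which bears the chlorine and one hydrogen. The step joins the end nitrogen to the chlorine-bearing carbon: the N1-C4 bond forms and the N8-C7 bond breaks. C5-C4 drops to a single bond and C7-C5 rises to a double bond. In the product, C4 bears chlorine, hydrogen, the azide through N1 and a vinyl group, C7 is a terminal methylene, and N8 ends the azide.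

Geometries from B3LYP-D3(BJ)/def2-SVP; on them electronic energies in the gas phase, barriers from the reactant at its lowest located minimum. +2.1 kcal/mol: by so much this step's barrier moves from B3LYP-D3(BJ)/def2-SVP, 28.4 kcal/mol, to ωB97M-V/def2-TZVP, 30.5 kcal/mol. In its class 141 steps are computed alike, median move +2.3 kcal/mol; between +1.5 kcal/mol and +3.1 kcal/mol fall eight of ten moves: this step lies inside that span. The ωB97M-V/def2-TZVP barrier of a next step computed alike is estimated from its B3LYP-D3(BJ)/def2-SVP barrier by adding the class's median, and 0.8 kcal/mol is the allowance: the sum lay that near in eight of ten or more of the steps counted. With nothing added this step's barriers at B3LYP-D3(BJ)/def2-SVP and at ωB97M-V/def2-TZVP lie 2.1 kcal/mol apart; the sum with the median, 30.7 kcal/mol, is 0.2 kcal/mol off, within the allowance. The 141 steps counted include this step.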